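`C/[CH:7]=[C-:9]/[NH+:4]=[C:5](\C)O`

Two bonds change hands in this step: C7-H7 breaks and C5-H7 forms. The hydrogen H7 leaves the alkene carbon C7 and ends on C5, the carbon that carries the hydroxyl group and a methyl group.

What does the starting structure look like? It is `C/[CH:7]=[C-:9]/[NH+:4]=[C:5](\C)O`. C7 is doubly bonded to C9, which is drawn with a negative charge. C9 is bonded to N4, drawn with a positive charge and doubly bonded to C5.

What does the transfer leave behind? The product is `C[C:7]#[C:9][NH:4][CH:5](C)O`. In the drawings C9-C7 rises to a triple bond, while C5-N4 drops to a single bond, and both formal charges are gone.

Which atoms take part at the saddle point? H7 travels between the two ends of the chain C7, C9, N4, C5, and at the saddle point these reacting atoms form a ring of five atoms.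

Where do the geometries come from, and how are the energies counted? The saddle point and the minima on both sides were optimised at B3LYP-D3(BJ)/def2-SVP, and every other level is a single point on those geometries. In what comes next, energies are given in electronic energy at B3LYP-D3(BJ)/def2-SVP in the gas phase, unless something else is named, and a barrier is counted from the minimum at the reactant end of the path.

How high is the climb for this hydrogen shift, and how does the number move when the level is changed? The levels are taken by name, beginning with the one nearest to the geometry's own.

What does the change to the level with the same basis set do? The calculation gives a direct reply: set against B3LYP-D3(BJ)/def2-SVP, B3LYP/def2-SVP//B3LYP-D3(BJ)/def2-SVP moves the barrier, counted from the minimum at the reactant end of the path, by 1.0 kcal/mol, which counts as about the same, both in electronic energy in the gas phase.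

What happens on going to the next level? Here, set against B3LYP-D3(BJ)/def2-SVP, M06-2X/def2-TZVP//B3LYP-D3(BJ)/def2-SVP raises the barrier, counted from the minimum at the reactant end of the path, by 2.7 kcal/mol, both in electronic energy in the gas phase.

And at the remaining level? According to the calculation, set against B3LYP-D3(BJ)/def2-SVP, ωB97M-V/def2-TZVP//B3LYP-D3(BJ)/def2-SVP moves the barrier, counted from the minimum at the reactant end of the path, by 1.0 kcal/mol, which counts as about the same, both in electronic energy in the gas phase.

Which barriers stand behind these shifts? In the calculation, with the saddle point and the minima on both sides kept as optimised at B3LYP-D3(BJ)/def2-SVP, the barrier in electronic energy above the minimum at the reactant end of the path in the gas phase comes to 30.3 kcal/mol at B3LYP-D3(BJ)/def2-SVP, 31.2 kcal/mol at B3LYP/def2-SVP, 33.0 kcal/mol at M06-2X/def2-TZVP and 31.2 kcal/mol at ωB97M-V/def2-TZVP.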